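In `CO/[CH:9]=[CH:8]/[CH:7]=[CH:6]/COC/[CH:3]=[CH:4]/C(F)(F)F>>CO[C@H:9]1[CH:8]=[CH:7][C@H:6]2COC[C@H:3]2[C@@H:4]1C(F)(F)F`, C9 bears a methoxy group and C4 a trifluoromethyl group, while C6 and C3 each bear a methylene group of a tether whose middle atom is an ether oxygen. As drawn, from left to right, this step is an intramolecular Diels-Alder reaction. The reactant is an open chain with three carbon-carbon double bonds and no ring. The double bonds between C9 and C8 and between C7 and C6 are linked through a single bond and make up the diene. The third double bond, between C3 and C4, stands at the other end of the tether. The product is an isomer of the reactant with two rings. Two bonds form: C9-C4 forms between the methoxy-bearing and the trifluoromethyl-bearing carbons, and C6-C3 forms between the two carbons that carry the tether. No bond is gone outright in the drawing. C9-C8 drops to a single bond, C7-C6 drops to a single bond and C4-C3 drops to a single bond, while C8-C7 rises to a double bond. One ring of the product has six carbon atoms: C9, C8, C7, C6, C3 and C4. The other ring has five members: C6, C3, the two methylene carbons and the oxygen. The two rings share the bond between C6 and C3. On the product side, each of C9, C4, C6 and C3 has four single bonds and is drawn with a defined configuration. Both levels are run on one set of geometries, from B3LYP-D3(BJ)/def2-SVP; electronic energies in the gas phase are used throughout; a reaction energy is the difference between the reactant and the product, each at its lowest located minimum. At B3LYP-D3(BJ)/def2-SVP this step's reaction energy is -30.3 kcal/mol; at ωB97M-V/def2-TZVP it is -33.9 kcal/mol: a shift of -3.6 kcal/mol. For this class (360 counted steps), the shift has a median of -3.7 kcal/mol, eight of ten from -4.9 kcal/mol to -2.0 kcal/mol; this step is among those counted and lies inside that span. With a further step of this class in hand, take 3.7 kcal/mol off the value at B3LYP-D3(BJ)/def2-SVP, and the result estimates that step's reaction energy at ωB97M-V/def2-TZVP, allowing 1.7 kcal/mol (how far that span reaches from its median); it is the shift's spread that the margin measures: how near either level comes to the true value is another matter. On this step: -30.3 kcal/mol less 3.7 kcal/mol gives -34.0 kcal/mol, against -33.9 kcal/mol at ωB97M-V/def2-TZVP, 0.1 kcal/mol away, inside the margin.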